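Two bonds have to be made in `N#CC[N:6]=[N+:2]=[N-:7].CS[C:8]#[CH:9]>>CS[c:8]1[n:6](CC#N)[n:2][n:7][cH:9]1`: N6-C8 and N7-C9. No bond has to be broken outright, yet three bonds change their order: N6-N2, N2-N7 and C8-C9.

As drawn, from left to right, this step is a 1,3-dipolar cycloaddition of an azide to an alkyne.

What does the azide bring? It holds a chain of three nitrogen atoms, N6, N2 and N7, with N6-N2 and N2-N7 both drawn as double bonds. N6 bears a methylene carbon, and that carbon carries a cyano group. N2 is the middle atom, drawn with a formal positive charge. N7 is the bare end of the chain, drawn with a formal negative charge.

What does the alkyne bring? Its two carbon atoms, C8 and C9, are joined by a triple bond. C8 bears a sulfur atom, and that sulfur carries a methyl group. C9 bears a hydrogen atom.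

Which end meets which? The substituted nitrogen N6 bonds to the sulfur-bearing carbon C8, and the bare nitrogen N7 bonds to the hydrogen-bearing carbon C9. The cyano group and the methyl group on sulfur stay as drawn.

What is new in the product? A five-membered triazole ring, made of C8, N6, N2, N7 and C9, is closed by the new bonds N6-C8 and N7-C9. N6 bears the cyanomethyl group in the ring, C8 its sulfur and C9 its hydrogen, so the sulfur and the cyanomethyl group stand on neighbouring ring atoms.

Electronic energies in the gas phase, barriers from the separated molecules; both levels on geometries from B3LYP-D3(BJ)/def2-SVP. 17.7 kcal/mol at B3LYP/def2-SVP, 11.5 kcal/mol at B3LYP-D3(BJ)/def2-SVP: this step's barrier moves by -6.2 kcal/mol between the two. Of its class 131 steps are computed alike: for them that move has a median of -6.6 kcal/mol, and eight of ten lie between -8.0 kcal/mol and -5.2 kcal/mol: this step lies inside that span. For a next step of this class computed alike: add the class's median to the barrier at B3LYP/def2-SVP and allow for 1.4 kcal/mol: in eight of ten or more of these steps the sum lay that near the barrier at B3LYP-D3(BJ)/def2-SVP. For this step too the sum came within the allowance: 11.1 kcal/mol, 0.4 kcal/mol from its barrier at B3LYP-D3(BJ)/def2-SVP; with nothing added the two barriers lie 6.2 kcal/mol apart; this step is itself among the 131 steps counted.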